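`C=C/[CH:3]=[N+:5](/C)[O-:7].FC(F)(F)[C:8]#[CH:2]>>C=C[C@H:3]1[N:5](C)[O:7][C:8](C(F)(F)F)=[CH:2]1`

`CC/[CH:3]=[N+:5](/C)[O-:7].FC(F)(F)[C:8]#[CH:2]>>CC[C@@H:3]1[N:5](C)[O:7][C:8](C(F)(F)F)=[CH:2]1`

Read from left to right, both reactions drawn here are of one class: each is a 1,3-dipolar cycloaddition of a nitrone to an alkyne.

The vinyl member and the ethyl member share the same alkyne and the same nitrone core. The alkyne is a terminal one: C2 carries a hydrogen and C8 carries a trifluoromethyl group, with the triple bond C2-C8 between them. In the nitrone core, C3 is double-bonded to N5, N5 holds a methyl group and a formal positive charge, and O7 sits on N5 with a formal negative charge. C3 also carries one hydrogen. Two bonds form in each reaction, C3-C2 and O7-C8, and no bond breaks. C3-N5 drops to a single bond, and C2-C8 ends as a double bond. The one change between the two reactions is the remaining group on C3: a vinyl group in the vinyl member, an ethyl group in the ethyl member. That group sits directly on an atom that gains a bond, C3, the carbon that joins C2. Each product is a five-membered ring of C3, N5, O7, C8 and C2, with the methyl group still on N5 and the trifluoromethyl group still on C8. C3 is now a saturated ring carbon bearing hydrogen and the varied group, and the vinyl group keeps its own carbon-carbon double bond.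

Both media are asked on one set of geometries, optimised in the gas phase; which barrier is the lower is said only for gaps over 1.0 kcal/mol; either member's barrier starts from the separated molecules; every barrier below is an electronic energy at B3LYP-D3(BJ)/def2-SVP.

In the gas phase one finds a barrier of 6.8 kcal/mol for the vinyl member and of 4.8 kcal/mol for the ethyl member: the two lie 2.0 kcal/mol apart, and the ethyl member has the lower barrier.

The barriers in a conductor-like polarizable continuum model of acetonitrile are 9.1 kcal/mol for the vinyl member and 6.7 kcal/mol for the ethyl member; the ethyl member's is the lower by 2.4 kcal/mol.

Set against the gas phase, the conductor-like model of acetonitrile moves the vinyl member's barrier by +2.3 kcal/mol and the ethyl member's by +1.9 kcal/mol; the ethyl member's barrier less the vinyl member's makes a gap of -2.0 kcal/mol before the change and of -2.4 kcal/mol after, a move of 0.4 kcal/mol.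

Over 266 counted pairs, made of 274 reactions of this class, by size, the median move is 4.0 kcal/mol for a barrier and 0.4 kcal/mol for a gap, and eight gaps of ten move by 0.8 kcal/mol or less; of the 183 pairs whose gap is called in the gas phase, the order is kept in the conductor-like model of acetonitrile by 162, turned round by 1 and too close to call for 20; the count holds this pair too.

Should a further pair of this class come up, the gap in the conductor-like model of acetonitrile is estimated as the gap in the gas phase, plus or minus 0.8 kcal/mol in eight cases of ten; a barrier by itself moves by 4.0 kcal/mol in the median, at least twice as far as a gap (0.4 kcal/mol); none of these numbers says how accurate the continuum model is.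

Worked on this pair: a move of 0.4 kcal/mol, within the 0.8 kcal/mol that eight of ten keep; the order of the two holds, with the ethyl member the lower in the gas phase as in the conductor-like model of acetonitrile.

How often such an estimate holds was counted on some computed cases of the class; for further cases it may hold less often.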